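Student: How high is the barrier for moving the methoxy group in `C=CC([C-]=[NH2+])OC` onto the neighbouring carbon, and what does the transition state look like?

Let us begin with what a forecaster had in hand, and what it lacked. It saw the two drawn structures, the list of bonds that change, the level and the medium. It saw no number from the calculation. The step as a whole is `C=C[CH:3]([O:1]C)[C-:8]=[NH2+:7]>>C=C/[CH:3]=[C:8](/[O:1]C)[NH2:7]`. In the reactant O1 carries a methyl group and is bonded to C3, which also bears a vinyl group and a hydrogen. C3 is bonded to C8, drawn with a negative formal charge, and C8 is double-bonded to N7, drawn with a positive one. In the product `C=C/[CH:3]=[C:8](\[NH2:7])[O:1]C` the oxygen is bonded to C8. So C3-O1 breaks and C8-O1 forms, and the three reacting atoms make a ring of three at the saddle point.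

Now the forecast. The forecaster pictured the reactant as an aminocarbene with a lone pair and an empty orbital on C8. It reasoned that a lone pair on O1 would reach for that empty orbital while the bond to C3 loosened, so that the oxygen would bridge the two carbons. The forecaster argued that C3 and C8 stay bonded to each other, so the bridging oxygen could not be distant from either carbon. The forecaster thought that nitrogen donation into the empty orbital would make the shift harder than in an unstabilised carbene. It expected the vinyl group to help somewhat by spreading positive character arising on C3. The forecaster judged the product to be strongly stabilised, and it expected this to leave the breaking bond shorter than the forming one. The bridge as a whole should nevertheless be roughly symmetric, which the forecaster would call central.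

Next, the saddle point of the calculation. Its geometry shows C3-O1 at 1.93 Å and C8-O1 at 1.87 Å at the transition state. The forecaster's guess that the breaking bond would be shorter than the forming one did not hold. A word on conventions comes before the electronic picture: bond orders are Wiberg bond orders in the IAO basis and charges are IAO charges, at B3LYP-D3(BJ)/def2-SVP on the data set's geometries. The bridging oxygen has a C3-O1 bond order of 0.45 at the transition state and a C8-O1 bond order of 0.46. On how far each has changed: C3-O1 has made 56% of its change in bond order, and C8-O1 has made 42% of its change in bond order. For the pair: the two forming and breaking bonds have made 49% of their change in bond order on average. The two bonds flanking the carbene carbon show a C8-N7 bond order of 1.38 and a C8-C3 bond order of 1.33. The charges come out as -0.41 e on O1, -0.09 e on C8 and 0.05 e on C3.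

With the geometry in view, your question about the height can be taken up, and one convention applies: unless something else is named, an energy here is an electronic energy at B3LYP-D3/TZVP in the gas phase, and a barrier is counted from the reactant as the data set optimised it on its own. The saddle point and the energies, at B3LYP-D3/TZVP, come from the RGD1 data set, which assigned the saddle point to this reaction with a trained classifier and reports no path followed from it at a DFT level; ours, on the data set's geometries, are the bond orders and charges, at B3LYP-D3(BJ)/def2-SVP. The data set lists this step in the opposite direction: the side told here as the reactant is the one that it lists as the product, and the barrier told here is counted from the data set's own energies of the saddle point and of that side. For the shift of the methoxy group the calculation gives a barrier in electronic energy at B3LYP-D3/TZVP in the gas phase (above the reactant as the data set optimised it on its own) that comes to 47.1 kcal/mol. Between the two sides it gives a reaction energy of -44.0 kcal/mol in electronic energy at B3LYP-D3/TZVP in the gas phase (between the molecules of the two sides, each as the data set optimised it on its own). For the back reaction the calculation gives a 91.0 kcal/mol reverse barrier in electronic energy at B3LYP-D3/TZVP in the gas phase (above the product as the data set optimised it on its own).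

What remains is to go through the forecast item by item. On the breaking bond: the blind forecast of 1.88 Å for C3-O1 at the transition state came out 0.05 Å too short, which counts as a hit. On the forming bond: the forecast of 2.02 Å for C8-O1 came out 0.15 Å too long, which counts as a hit. On the position of the transition state: the blind forecast that the transition state would be central holds: the transition state is central. On the barrier: the blind forecast of 27.0 kcal/mol for the barrier in electronic energy at B3LYP-D3/TZVP in the gas phase (above the reactant as the data set optimised it on its own) came out 20.1 kcal/mol too low.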